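In `C[C:4]#[C:2]C.Cl[B:8](Cl)[Cl:7]>>C/[C:4](=[C:2](\C)[Cl:7])[B:8](Cl)Cl`, the bonds to be made are C4-B8 and C2-Cl7, and the bond to be broken is B8-Cl7. As drawn, from left to right, this step is a haloboration of an alkyne, boron and the halogen adding to one side over four centres. The alkyne `C[C:4]#[C:2]C` is a chain of four carbons with the triple bond in the middle, between C4 and C2, and one methyl group on each of these two atoms. C4 and C2 carry the same substituent, and no hydrogen stands on either. Its partner `Cl[B:8](Cl)[Cl:7]` is boron trichloride: B8 carries three chlorine atoms, one of them labelled Cl7. In the product `C/[C:2]([Cl:7])=[C:4](\C)[B:8](Cl)Cl`, C4 bears B8 with its two remaining chlorine atoms, C2 bears Cl7, and C4-C2 drops to a double bond. Gas phase, electronic energies, barriers from the separated molecules; the geometries come from B3LYP-D3(BJ)/def2-SVP. This step's barrier is 8.2 kcal/mol at B3LYP-D3(BJ)/def2-SVP and 11.6 kcal/mol at ωB97M-V/def2-TZVP: it moves by +3.4 kcal/mol. The class's own record, 53 steps computed alike: a median move of +4.2 kcal/mol, eight of ten from +2.6 kcal/mol to +4.9 kcal/mol: this step lies inside that span. What carries over to a next step computed alike is the barrier at B3LYP-D3(BJ)/def2-SVP plus the class's median, with an allowance of 1.6 kcal/mol, as an estimate of the barrier at ωB97M-V/def2-TZVP: the sum lay that near in eight of ten or more of the steps counted. Two distances for this step: 3.4 kcal/mol between its barriers at B3LYP-D3(BJ)/def2-SVP and at ωB97M-V/def2-TZVP as they stand, 0.8 kcal/mol once the median is added (12.4 kcal/mol): the latter is within the allowance. This step belongs to the 53 steps counted.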